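The bond to be made in `C[C:3](=[CH2:6])[N-:7][N+:8]#[C:2]C(F)F>>C[C:3]1=[N:7][N:8]=[C:2](C(F)F)[CH2:6]1` is C2-C6, which joins the two ends of the chain, and no bond has to be broken outright. The reactant is an open chain that runs from the methylene end C6 along C3, N7 and N8 to C2. C6 is double-bonded to C3, and N8 is triple-bonded to C2. N7 carries a formal negative charge and N8 a formal positive one. C3 bears a methyl group and C2 a difluoromethyl group; C6 carries two hydrogens and no other group, and neither nitrogen carries a substituent. Along the chain, N7-C3 rises to a double bond, C3-C6 drops to a single bond, and C2-N8 goes from a triple to a double bond. The product is a neutral ring of five atoms. In that ring, the former methylene end stands as a ring methylene group between two ring carbons, each of which now carries a double bond to a ring nitrogen.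

32 reactions that we have computed ourselves make up a card (the numbers of one class's reactions, counted together) of this reaction's class: each is, as drawn, a 1,5-electrocyclisation of an N-vinyl nitrile imine; without exception they start from a nitrile imine with a prop-1-en-2-yl group on the end nitrogen and a carbon group on the nitrile carbon or an N-vinyl nitrile imine with a group on the nitrile carbon and none on the vinyl group. Electronic energies throughout, at ωB97M-V/def2-TZVP//B3LYP-D3(BJ)/def2-SVP in the gas phase; barriers are measured from the minimum at the reactant end of the path. From 13.0 kcal/mol to 14.7 kcal/mol run the middle eight tenths of the card's barriers; the median of all is 13.7 kcal/mol. For a member left out, the estimate by the others' median lies 0.6 kcal/mol from its calculated barrier on the mean; it comes within two kcal/mol for 97% of the members. For this reaction, left out of the count, the card says 13.8 kcal/mol. This reaction's calculated barrier is 13.3 kcal/mol. That lies inside the span of the card's middle eight tenths. The estimate missed by 0.5 kcal/mol, too high; that is about as large as the card's mean error of 0.6 kcal/mol. At the saddle point, for C2-C6 eight of ten of the card's reactions have 2.40 Å to 2.42 Å, the card estimates 2.41 Å, and the calculation gives 2.42 Å.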